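`C/[N+:2]([CH2-:4])=[CH:5]/[C:6](C)=O.N#CC[CH:3]=[CH2:8]`

A methyl group sits on N2, an acetyl group on C5 and a cyanomethyl group on C3 in the reaction as drawn: `C/[N+:2]([CH2-:4])=[CH:5]/[C:6](C)=O.N#CC[CH:3]=[CH2:8]>>C[N:2]1[CH2:4][C@H:3](CC#N)[CH2:8][C@@H:5]1[C:6](C)=O`.

The step drawn here, read from left to right, is a 1,3-dipolar cycloaddition of an azomethine ylide to an alkene.

What are the two molecules on the left? In `[CH2-:4]/[N+:2](C)=[CH:5]\[C:6](C)=O`, the azomethine ylide, N2 carries a formal positive charge and C4, a methylene carbon, a formal negative charge. N2 is joined to C4 by a single bond and to C5 by a double bond, and C5 bears one hydrogen besides its acetyl group. In `[CH2:8]=[CH:3]CC#N`, the alkene, C3 and C8 share the double bond; C3 bears one hydrogen and C8 is the methylene end.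

What stands on the right? The product `C[C:6](=O)[C@H:5]1[CH2:8][C@@H:3](CC#N)[CH2:4][N:2]1C` is a neutral five-membered ring with one nitrogen atom, N2, and four carbon atoms. C3 and C5 are drawn with a defined configuration.

Which bonds are new? Two bonds form, C5-C8 and C4-C3, and they close the ring.

What is gone? No atom leaves either molecule. C8-C3 drops to a single bond, the carbon-nitrogen double bond of the ylide is single in the ring, and both formal charges have vanished.

Reaction energies are differences between the separate, relaxed molecules of the two sides; electronic energies in the gas phase are used throughout; both levels are run on one set of geometries, from B3LYP-D3(BJ)/def2-SVP.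

This step's reaction energy reads -54.0 kcal/mol at M06-2X/def2-TZVP and -57.9 kcal/mol at ωB97M-V/def2-TZVP: the reaction energy shifts by -3.9 kcal/mol.

Among the 449 steps counted for this class, the median shift is -4.5 kcal/mol, with eight of ten between -5.3 kcal/mol and -3.6 kcal/mol; this step is among those counted and lies inside that span.

With a further step of this class in hand, the class's rule gives that step's reaction energy at ωB97M-V/def2-TZVP as the one at M06-2X/def2-TZVP less 4.5 kcal/mol, usually to within 0.9 kcal/mol (how far that span reaches from its median); it is the shift's spread that the margin measures: how near either level comes to the true value is another matter.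

This step by the rule: -54.0 kcal/mol less 4.5 kcal/mol comes to -58.5 kcal/mol, against -57.9 kcal/mol at ωB97M-V/def2-TZVP; the two values lie 0.6 kcal/mol apart, inside the margin.

How often such an estimate holds was counted on some computed cases of the class; for further cases it may hold less often.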